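`O=C[C@H]1C[C@H:8]2[N:3]=[N:7][C@@H:1]1[CH:4]=[N:5]2>>O=C[C@H]1C[CH:8]=[N:5][CH:4]=[CH:1]1.[N:7]#[N:3]`

`C1C[C@H:8]2[N:3]=[N:7][C@@H:1]1[CH:4]=[N:5]2>>C1C[CH:8]=[N:5][CH:4]=[CH:1]1.[N:7]#[N:3]`

The pair shown is made of two reactions of a single class: each time, from left to right as drawn, a retro-Diels-Alder loss of dinitrogen from the bridged adduct of an azine and an alkene or allene.

Both the formyl member and the hydrogen member have, on the left-hand side, one bicyclic molecule with the bridgehead carbons C1 and C8. Three bridges of two atoms each join these carbons: N7 and N3, linked by a double bond; C4 and N5, also linked by a double bond; and two saturated carbons. The right-hand side of each reaction holds two molecules: dinitrogen, made of N7 and N3, and a six-membered ring of five carbons and N5. In both members, C1-N7 and N3-C8 are lost. N7-N3 rises to a triple bond. C1-C4 rises to a double bond, C8-N5 rises to a double bond, and N5-C4 drops to a single bond. The one changed group stands on the saturated carbon bonded to C1: a formyl group in the formyl member, a hydrogen in the hydrogen member. That carbon is itself none of the labelled atoms. On both sides of each reaction the group's carbon is next to C1, and a methylene carbon lies between it and C8.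

Only the level changes; the reaction energies stay electronic and in the gas phase; right-hand side less left-hand side, taken between the separate, relaxed molecules of the two sides: that is either member's reaction energy; lower means more negative or less positive, and a lower member is named only where the two differ by more than 1.0 kcal/mol; the four numbers rest on the structures optimised at B3LYP-D3(BJ)/def2-SVP.

Taken at B3LYP-D3(BJ)/def2-SVP, the reaction energy is -31.5 kcal/mol in the formyl member's case and -30.2 kcal/mol in the hydrogen member's; the two differ by 1.3 kcal/mol, with the formyl member the lower.

The formyl member's reaction energy at B3LYP-D3(BJ)/def2-TZVP amounts to -37.3 kcal/mol, the hydrogen member's to -35.5 kcal/mol; the difference comes to 1.8 kcal/mol, and the lower value belongs to the formyl member.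

The difference, the hydrogen member's reaction energy less the formyl member's, is what a formal exchange would cost or give: the hydrogen member's reaction forwards together with the formyl member's backwards.

The shifts from B3LYP-D3(BJ)/def2-SVP to B3LYP-D3(BJ)/def2-TZVP are -5.8 kcal/mol (the formyl member) and -5.3 kcal/mol (the hydrogen member): the difference goes from +1.3 kcal/mol to +1.8 kcal/mol, a change of 0.5 kcal/mol.

From 385 reactions of this class 416 pairs were formed and counted: one reaction energy shifts by 5.7 kcal/mol and a pair's difference by 0.2 kcal/mol (median sizes); in eight pairs out of ten the difference changes by 0.5 kcal/mol at most; a lower member is named at B3LYP-D3(BJ)/def2-SVP in 191 pairs; at B3LYP-D3(BJ)/def2-TZVP that member stays lower in 182, gives way in none, and the call is too close in 9; this pair is one of the pairs counted for the class.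

Looking ahead to the next pair of this class, no correction is applied: the difference at B3LYP-D3(BJ)/def2-SVP is taken over at B3LYP-D3(BJ)/def2-TZVP, and eight times out of ten that misses by 0.5 kcal/mol or less; the lower member stays the lower in 182 of 191 pairs that can be ranked; one reaction energy alone shifts by 5.7 kcal/mol in the median, at least double the 0.2 kcal/mol of a difference; the accuracy of either level is not what these counts test.

For this pair the rule is off by 0.5 kcal/mol, a miss within the 0.5 kcal/mol that covers eight pairs in ten; the formyl member stays the lower member, at B3LYP-D3(BJ)/def2-SVP and at B3LYP-D3(BJ)/def2-TZVP.

How often such an estimate holds was counted on some computed cases of the class; for further cases it may hold less often.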